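The question: for `O[CH:1]=[O:4].C[CH:7](C)[CH2:9][NH2:3]>>C[CH:7](C)[CH:1](O)[OH:4].[NH:3]=[CH2:9]`, where C7-C1 and H3-O4 have to be made and C7-C9 and N3-H3 have to be broken, how high is the barrier in each of two kinds of calculation, and what does that say for a next step of its class?

In this step a carbon-carbon bond forms, a hydrogen-oxygen bond forms, a carbon-carbon bond breaks, a hydrogen-nitrogen bond breaks, a carbon-nitrogen single bond becomes a double bond and a carbon-oxygen double bond becomes a single bond; the steps of its class, steps that start from two molecules, taken from a public data set and computed anew, all share this pattern of bonds between the same elements. Of a structure only the changing bonds, and which of them have an atom in common, decide on membership; 10 non-hydrogen atoms is the largest member's size.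

One molecule is formic acid: C1 bears a hydrogen and a hydroxyl group and is double-bonded to O4. The other is isobutylamine: C7 bears two methyl groups and a hydrogen and is joined to the methylene carbon C9, and C9 bears the amino nitrogen N3, which carries H3 and one further hydrogen. C7-C9 breaks and C7-C1 forms: the isopropyl group, with C7 at its centre, changes partner from C9 to C1. N3-H3 breaks and H3-O4 forms: H3 passes from N3 to O4. C9-N3 rises to a double bond, and C1-O4 drops to a single bond. At the saddle point the reacting atoms C7, C1, O4, H3, N3 and C9 form a ring of six atoms. The products are methanimine, with one hydrogen on N3 and two on C9, and a geminal diol, in which C1 bears two hydroxyl groups, a hydrogen and the isopropyl group.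

Gas phase, electronic energies, barriers from the separated molecules; the geometries come from B3LYP-D3(BJ)/def2-SVP. This step's barrier is 79.0 kcal/mol at M06-2X/def2-TZVP and 80.5 kcal/mol at ωB97M-V/def2-TZVP: it moves by +1.5 kcal/mol. Among the 98 steps of its class computed alike the median move is +1.6 kcal/mol; between +0.6 kcal/mol and +2.7 kcal/mol lie eight of ten: this step lies inside that span. An estimate for a next step of the class computed alike: its barrier at M06-2X/def2-TZVP and the class's median on top, 1.1 kcal/mol either way, for the barrier at ωB97M-V/def2-TZVP; eight of ten or more of the counted steps bear that out. Taken as it is, this step's barrier at M06-2X/def2-TZVP misses the one at ωB97M-V/def2-TZVP by 1.5 kcal/mol; with the median added it reads 80.6 kcal/mol and misses by 0.1 kcal/mol: within the allowance. This step belongs to the 98 steps counted.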